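`[CH2:3]=[CH:5][CH:2]=[CH2:9].O=C1N(C2CC2)C(=O)[CH:4]=[CH:6]1`

Ring where everything happens: C3, C5, C2, C9, C4, C6, the reacting atoms, which form a ring of six atoms at the saddle point. The calculation has it as the exo approach.

The partners are the diene `C=CC=C`, labelled `[CH2:3]=[CH:5][CH:2]=[CH2:9]`, and the cyclopropyl-substituted imide `O=C1C=CC(=O)N1C1CC1`, labelled `O=C1N(C2CC2)C(=O)[CH:4]=[CH:6]1`. The product is `O=C1N(C2CC2)C(=O)[C@H:4]2[CH2:9][CH:2]=[CH:5][CH2:3][C@@H:6]12`.

Reading the drawings: C3-C6 forms and C9-C4 forms, two new bonds. C3-C5 drops to a single bond, and C2-C9 drops to a single bond as well. C6-C4 drops to a single bond too. C5-C2 rises to a double bond. The imide carbonyls and the cyclopropyl group on nitrogen appear unchanged on both sides of the arrow.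

Note to self on how the energies were obtained: the saddle point and the minima on both sides were optimised once, and every other level is a single point on those geometries. Convention for everything below: the level is B3LYP-D3(BJ)/def2-SVP in the gas phase and the energies are given in electronic energy, unless something else is named; a barrier is counted from the separated molecules.

Questions I want answered. What does going from the geometry's own level to each of the other four do to the barrier? How high is the barrier at each of them? And what is the reaction energy at each?

Shifts, taken by name, starting with the two that carry the same functional name. Set against B3LYP-D3(BJ)/def2-SVP, B3LYP/6-31G(d)//B3LYP-D3(BJ)/def2-SVP raises the barrier, counted from the separated molecules, by 9.5 kcal/mol, both in electronic energy in the gas phase (this shift includes the effect of dropping the dispersion correction). Next basis set: set against B3LYP-D3(BJ)/def2-SVP, B3LYP/def2-SVP//B3LYP-D3(BJ)/def2-SVP raises the barrier, counted from the separated molecules, by 10.0 kcal/mol, both in electronic energy in the gas phase. On to the next name: set against B3LYP-D3(BJ)/def2-SVP, M06-2X/def2-TZVP//B3LYP-D3(BJ)/def2-SVP raises the barrier, counted from the separated molecules, by 5.5 kcal/mol, both in electronic energy in the gas phase. For the fourth one, set against B3LYP-D3(BJ)/def2-SVP, PBE0-D3(BJ)/def2-TZVP//B3LYP-D3(BJ)/def2-SVP moves the barrier, counted from the separated molecules, by 0.8 kcal/mol, which counts as about the same, both in electronic energy in the gas phase.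

Now the barriers themselves, as one line to memorise: on the geometries optimised at B3LYP-D3(BJ)/def2-SVP, the saddle point's and those of the minima on both sides, the barrier in electronic energy above the separated molecules in the gas phase comes to 8.2 kcal/mol at B3LYP-D3(BJ)/def2-SVP, 17.7 kcal/mol at B3LYP/6-31G(d), 18.3 kcal/mol at B3LYP/def2-SVP, 13.8 kcal/mol at M06-2X/def2-TZVP and 9.1 kcal/mol at PBE0-D3(BJ)/def2-TZVP.

Reaction energies, same order, kept apart from the barriers. The geometry's own level yields a -48.3 kcal/mol reaction energy in electronic energy between the separate, relaxed molecules of the two sides at B3LYP-D3(BJ)/def2-SVP in the gas phase. Then comes a -39.3 kcal/mol reaction energy in electronic energy between the separate, relaxed molecules of the two sides at B3LYP/6-31G(d)//B3LYP-D3(BJ)/def2-SVP in the gas phase. The single points on the other basis set come out as a -40.0 kcal/mol reaction energy in electronic energy between the separate, relaxed molecules of the two sides at B3LYP/def2-SVP//B3LYP-D3(BJ)/def2-SVP in the gas phase. The third single point has a -46.5 kcal/mol reaction energy in electronic energy between the separate, relaxed molecules of the two sides at M06-2X/def2-TZVP//B3LYP-D3(BJ)/def2-SVP in the gas phase. The remaining entry is a -52.0 kcal/mol reaction energy in electronic energy between the separate, relaxed molecules of the two sides at PBE0-D3(BJ)/def2-TZVP//B3LYP-D3(BJ)/def2-SVP in the gas phase.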